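Two bonds have to be made in `CC(=O)/[CH:3]=[S+:2]/[O-:1].COC(=O)C[C:9]#[CH:8]>>COC(=O)C[C:9]1=[CH:8][O:1][S:2][C@@H:3]1C(C)=O`: C3-C9 and O1-C8, and in the same step C3-S2 drops to a single bond and C9-C8 drops to a double bond. The step drawn here, read from left to right, is a 1,3-dipolar cycloaddition of a sulfine (a thiocarbonyl oxide) to an alkyne. This sulfine has two forms, and this step starts from the one with the larger group on carbon across from the oxygen; its barrier and reaction energy count from that form alone.

In the sulfine, C3 carries the acetyl group and one hydrogen and is double-bonded to S2, which is joined to O1; S2 bears the formal positive charge and O1 the formal negative charge. In the alkyne, C8 is the terminal carbon with its hydrogen, and C9 carries the methylene group of the methyl ester side chain. C3 joins C9 and O1 joins C8, so the new ring has five atoms: C9, C8, O1, S2 and C3. All atoms stay joined to their old neighbours, so nothing has to break as drawn. The acetyl group stays on C3 and the ester side chain stays on C9. In the product, the ring holds a double bond between C9 and C8, and S2 and O1 are drawn neutral.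

From here on, unless the sentence names something else, read every energy as electronic energy at B3LYP-D3(BJ)/def2-SVP in the gas phase and every barrier as measured from the complex of the two partners. Throughout, bond orders are Wiberg bond orders in the IAO basis. The pairs to watch along the path are C3 with C9 and O1 with C8: once 1% of the stretch of the path in which the bonds change lies behind, the electronic energy at B3LYP-D3(BJ)/def2-SVP in the gas phase has come to 8.4 kcal/mol above the complex of the two partners; C3-C9 measures 2.69 Å (bond order 0.05), O1-C8 measures 2.45 Å (0.07).

How high is the barrier? The calculation gives a 19.2 kcal/mol barrier above the complex of the two partners, in electronic energy at B3LYP-D3(BJ)/def2-SVP in the gas phase. Beside it stands a 27.7 kcal/mol barrier above the complex of the two partners, in electronic energy at ωB97M-V/def2-TZVP//B3LYP-D3(BJ)/def2-SVP in the gas phase. The reacting atoms form a ring of five atoms at the transition state, and the shape there is s-trans: the non-reacting carbonyl group on C3 has its oxygen on the side of its bond to C3 away from the double bond C3-S2.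

Where on the path does this transition state lie? The transition state lies at 39% of the stretch of the path in which the bonds change. Is it early or late? Early or late is judged here by the bond orders: on average the two forming bonds have come 32% of their way at the transition state (early under 40%, late over 60%), which makes it early; the place on the way, in per cent of the stretch, is a second measure. The path runs in one stage.

How far have C3-C9 and O1-C8 come near the close of the stretch? Once 99% of the stretch of the path in which the bonds change lies behind, the electronic energy at B3LYP-D3(BJ)/def2-SVP in the gas phase has come to 40.5 kcal/mol below the complex of the two partners; C3-C9 measures 1.63 Å (bond order 0.93), O1-C8 measures 1.41 Å (1.03). At 99% of that stretch the path is not yet at its end: the energy there lies 14.5 kcal/mol above the minimum at the product end of the path. For the whole step the calculation finds a -55.0 kcal/mol reaction energy between the minima at the two ends of the path, in electronic energy at B3LYP-D3(BJ)/def2-SVP in the gas phase. A basis as small as def2-SVP describes oxidised sulfur poorly. With the geometries unchanged, a better level, ωB97M-V/def2-TZVP, gives this step a reaction energy of -46.2 kcal/mol.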